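Five atoms make up the ring in which the bonds change, and the drawn reaction names them: `CC[CH:2]=[N+:6]=[N-:8].C/[N:4]=[CH:1]/CC(F)(F)F>>CC[C@H:2]1[N:6]=[N:8][N:4](C)[C@@H:1]1CC(F)(F)F`. As drawn, from left to right, this step is a 1,3-dipolar cycloaddition of a diazo compound to an imine. Of the two molecules, partner A is `CC[CH:2]=[N+:6]=[N-:8]`, which bears C2, N6 and N8, and partner B is `C/[N:4]=[CH:1]/CC(F)(F)F`, which bears C1 and N4.

Read off the drawing, C2 carries a hydrogen and an ethyl group, and N8 is the terminal nitrogen of the diazo unit. C1 carries a hydrogen and a methylene group that ends in the trifluoromethyl group, while N4 carries a methyl group. Two bonds form, C2-C1 and N8-N4, and they close the ring. C2-N6 drops to a single bond, and C1-N4 drops to a single bond. Three matters remain open from the drawing: how the two new bonds stand at the transition state, where that point lies between the ends of the path, and what happens to the charge on the four atoms that are joined.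

How long are the new bonds at the saddle point? The optimised structure has C2-C1 at 2.09 Å and N8-N4 at 2.21 Å at the transition state. Beside these stand C2-C1 measuring 1.55 Å at the product end of the path and N8-N4 measuring 1.37 Å. Turning to the bonding, by bond order is meant the Wiberg bond order in the IAO basis, by charge the IAO charge, at B3LYP-D3(BJ)/def2-SVP. The transition state has a C2-C1 bond order of 0.43 at the transition state and an N8-N4 bond order of 0.31. Which of the two is further along? C2-C1 stands at 45% of its change in bond order, and N8-N4 stands at 27% of its change in bond order. In the calculation, at the transition state, C2-C1 is further along than N8-N4. And where does the saddle point lie? The two forming bonds have made 36% of their change in bond order on average at the transition state, and the saddle point is early. How many stages does the path have? Along the path the bonds change in one stage.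

What does the motion across the saddle point involve? The structure has a single imaginary frequency of 413i cm-1. Of the stretching of the two forming bonds in the imaginary mode, C2-C1 makes up 58%.

Now the charges on the four atoms. The carbon terminus of partner A has -0.26 e on C2 at the reactant end of the path and -0.12 e on C2 at the transition state. Its nitrogen terminus has -0.16 e on N8 at the reactant end of the path and -0.04 e on N8 at the transition state. In partner B, the carbon has 0.03 e on C1 at the reactant end of the path and -0.01 e on C1 at the transition state. Its nitrogen has -0.24 e on N4 at the reactant end of the path and -0.31 e on N4 at the transition state.

How high is the barrier? For the energies, the level is ωB97X-D/def2-TZVP//B3LYP-D3(BJ)/def2-SVP in the gas phase and the energies are given in electronic energy, unless something else is named; a barrier is counted from the separated molecules. The calculation arrives at a barrier in electronic energy above the separated molecules at ωB97X-D/def2-TZVP//B3LYP-D3(BJ)/def2-SVP in the gas phase that comes to 18.7 kcal/mol. What does it cost to bend each partner into shape, and what comes back from their contact? The 21.1 kcal/mol of electronic energy to distort partner A, the 11.4 kcal/mol of electronic energy to distort partner B and the electronic interaction energy of -18.7 kcal/mol between them add up to the barrier of 13.8 kcal/mol in electronic energy above the separated molecules at B3LYP-D3(BJ)/def2-SVP in the gas phase. Of the two costs, the electronic distortion energy of partner B at B3LYP-D3(BJ)/def2-SVP in the gas phase, 11.4 kcal/mol, is smaller than that of partner A, 21.1 kcal/mol. Where does the step end? Its end point is a reaction energy of -30.5 kcal/mol in electronic energy between the separate, relaxed molecules of the two sides at ωB97X-D/def2-TZVP//B3LYP-D3(BJ)/def2-SVP in the gas phase.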